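Both paths start from the same two molecules, `C[N-:3][N+:6]#[C:9]c1ccc(F)cc1` and `C[C:2]#[C:1]C(F)(F)F`. In the molecule with the two nitrogens, N6 stands between N3, which carries a methyl group and the formal negative charge, and C9, which carries the fluorophenyl ring. N6 has the formal positive charge and a triple bond to C9. In the other molecule a triple bond joins C1, which carries the trifluoromethyl group, to C2, which carries a methyl group. Both paths make two new bonds, one at C9 and one at N3, and both end in a five-membered ring in which N3, N6 and C9 stay linked in that sequence.

The fork is a question of which end meets which. Path 1 joins C9 to C2 and N3 to C1: `C[N-:3][N+:6]#[C:9]c1ccc(F)cc1.C[C:2]#[C:1]C(F)(F)F>>C[n:3]1[n:6][c:9](-c2ccc(F)cc2)[c:2](C)[c:1]1C(F)(F)F`. Path 2 swaps the partners, joining C9 to C1 and N3 to C2: `C[N-:3][N+:6]#[C:9]c1ccc(F)cc1.C[C:2]#[C:1]C(F)(F)F>>C[n:3]1[n:6][c:9](-c2ccc(F)cc2)[c:1](C(F)(F)F)[c:2]1C`. Reading the two products, the ring size and the set of groups are shared. What differs is the placing: on path 1 the carbon with the trifluoromethyl group ends up bonded to N3, and on path 2 it ends up bonded to C9.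

A note for later: by bond order is meant the Wiberg bond order in the IAO basis, at B3LYP-D3(BJ)/def2-SVP. Open questions now. How far has each new bond come at each transition state? Is one bond of a pair ahead of the other? How high is each barrier? How do the two reaction energies compare?

Start with path 1, where the reacting atoms form a ring of five atoms at the saddle point. The optimised structure has 2.41 Å for C9-C2 and 2.35 Å for N3-C1 at the transition state of path 1. Checking the bond orders of that pair, C9-C2 stands at 15% of its change in bond order, and N3-C1 stands at 15% of its change in bond order.

Now the swapped pairing. Its saddle point has 2.41 Å for C9-C1 and 2.39 Å for N3-C2 at the transition state of path 2. Again the bond orders: C9-C1 stands at 14% of its change in bond order, and N3-C2 stands at 14% of its change in bond order.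

On to the energies. Unless something else is named, an energy here is an electronic energy at ωB97M-V/def2-TZVP on geometries from B3LYP-D3(BJ)/def2-SVP in the gas phase and a barrier is counted from the separated molecules. Setting the two saddle points side by side, from path 1 to path 2 the barrier in electronic energy above the separated molecules at ωB97M-V/def2-TZVP//B3LYP-D3(BJ)/def2-SVP in the gas phase goes down by 1.8 kcal/mol, from 4.9 kcal/mol to 3.1 kcal/mol. On these two barriers, path 2 is favoured over path 1, of the paths computed.

What sets the two transition states apart? Is either pair lopsided? At the transition state of path 1, N3-C1 and C9-C2 are about equally far along, and N3-C2 and C9-C1 are about equally far along at the transition state of path 2. And where do the saddle points stand on the way from the starting molecules to the rings? The transition state is early in both paths.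

Next, the two ring products, set side by side: the reaction energy in electronic energy between the separate, relaxed molecules of the two sides at ωB97M-V/def2-TZVP//B3LYP-D3(BJ)/def2-SVP in the gas phase on path 2, -117.3 kcal/mol, is lower than that on path 1, -113.3 kcal/mol.

One more comparison to keep in these notes, with the functional and basis used for the geometries: the barrier in electronic energy above the separated molecules at B3LYP-D3(BJ)/def2-SVP in the gas phase on path 1, 1.1 kcal/mol, is higher than that on path 2, -0.7 kcal/mol.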